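Consider the groups around the reacting atoms in `[CH:8]#[N+:7][O-:9].C/[N:1]=[CH:4]/CC(F)F>>C[N:1]1[CH:8]=[N:7][O:9][C@H:4]1CC(F)F`. N1 carries a methyl group, and its doubly bonded neighbour C4 carries one hydrogen and a methylene group, which leads on to a carbon bearing two fluorines. In the other molecule C8 bears a single hydrogen, and N7, with its formal positive charge, stands between C8 and O9, which has the formal negative charge. Partner A is `[CH:8]#[N+:7][O-:9]`, which bears N7, C8 and O9, and partner B is `C/[N:1]=[CH:4]/CC(F)F`, which bears N1 and C4. As drawn, from left to right, this step is a 1,3-dipolar cycloaddition of a nitrile oxide to an imine.

Two bonds form, C8-N1 and O9-C4, and a five-membered ring closes. In the drawn product N1-C4 is a single bond and C8-N7 a double bond. To follow these changes, by bond order is meant the Wiberg bond order in the IAO basis, by charge the IAO charge, at B3LYP-D3(BJ)/def2-SVP. Do the two new bonds form in one movement, or does one run ahead? How far has each come at the saddle point?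

In the transition state the atoms N1, C8, N7, O9 and C4 form a ring of five, with C8-N1 at 1.99 Å and O9-C4 at 2.62 Å at the transition state. The optimised structures place these distances beside a C8-N1 distance of 1.38 Å at the product end of the path and an O9-C4 distance of 1.43 Å. In terms of bond order, C8-N1 stands at 31% of its change in bond order at the transition state, and O9-C4 stands at 13% of its change in bond order. Along the path O9-C4 lags behind C8-N1, and the path runs in two stages through a single transition state, with no minimum between them. As for the position of the saddle point, the two forming bonds have made 22% of their change in bond order on average at the transition state, and the transition state is early.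

The energies come next, and the level is ωB97M-V/def2-TZVP//B3LYP-D3(BJ)/def2-SVP in the gas phase, the energies are given in free energy (low modes after Grimme, 1 atm) and a barrier is counted from the complex of the two partners, unless something else is named. Which partner pays for the change of shape? The electronic distortion energy of partner A at B3LYP-D3(BJ)/def2-SVP in the gas phase, 18.6 kcal/mol, is larger than that of partner B, 1.9 kcal/mol. Against this cost stands an electronic interaction energy of -13.5 kcal/mol between the two distorted partners at the transition state at B3LYP-D3(BJ)/def2-SVP in the gas phase.

How high is the climb from the complex? The calculation gives an 18.4 kcal/mol barrier at ωB97M-V/def2-TZVP//B3LYP-D3(BJ)/def2-SVP in the gas phase, in free energy (low modes after Grimme, 1 atm), above the complex of the two partners. And where does the step end? Its balance is a reaction energy of -34.4 kcal/mol at ωB97M-V/def2-TZVP//B3LYP-D3(BJ)/def2-SVP in the gas phase, in free energy (low modes after Grimme, 1 atm), between the minima at the two ends of the path.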